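What does this bridged adduct do when it comes apart, and how high is the barrier of that step?

Start with the groups on the drawing. In `CO[C@@H]1[C@@H](C=O)[C@@:6]2(C)[N:3]=[CH:4][C@@H:9]1[N:7]=[N:2]2`, C6 carries a methyl group and is bonded to the ring carbon that bears the formyl group, while C9 carries a hydrogen and is bonded to the ring carbon that bears the methoxy group. The step as a whole is `CO[C@@H]1[C@@H](C=O)[C@@:6]2(C)[N:3]=[CH:4][C@@H:9]1[N:7]=[N:2]2>>CO[C@@H]1[C@@H](C=O)[C:6](C)=[N:3][CH:4]=[CH:9]1.[N:7]#[N:2]`.

The step drawn here, read from left to right, is a retro-Diels-Alder loss of dinitrogen from the bridged adduct of an azine and an alkene or allene.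

C6 and C9 are the bridgeheads of the adduct, joined by three bridges of two atoms each: N3 and C4 with their double bond, N2 and N7 with theirs, and the two saturated carbons. C6 is bonded to N2 and N3, and C9 to N7 and C4. C6-N2 breaks and N7-C9 breaks, and N2 and N7 leave as `N#N`, their bond now triple. The product `CO[C@H]1[CH:9]=[CH:4][N:3]=[C:6](C)[C@@H]1C=O` is a single six-membered ring in which C6-N3 rises to a double bond, C4-N3 drops to a single bond and C9-C4 rises to a double bond. C6 now bears its methyl group on a carbon-nitrogen double bond, and C9 its hydrogen on a carbon-carbon double bond.

In the steps of this class one molecule passes through the saddle point; either barrier is a height above the reactant at its lowest located minimum; energies, harmonic frequencies and geometries are from B3LYP-D3(BJ)/def2-SVP, gas phase. Vibrations keep half a quantum each even at absolute zero: the zero-point energy; its change on the way to the saddle point goes into the barrier. This step shows 6.2 kcal/mol as electronic barrier and 4.4 kcal/mol with zero-point energy, hence a correction of -1.8 kcal/mol. -1.9 kcal/mol is the median correction over 562 of the class's steps, and -2.0 kcal/mol to -1.7 kcal/mol holds four in five of them; the step told here lies inside that range. Taking 1.9 kcal/mol off the electronic barrier of each of these steps gave the one with zero-point energy to within 0.2 kcal/mol in at least four cases in five: the margin to keep. Checked on this step itself: 4.3 kcal/mol from the rule, 4.4 kcal/mol from the calculation, a distance of 0.1 kcal/mol, inside the margin.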